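`C=C/[CH:7]=[N+:3](/C)[O-:5].FC[C:4]#[CH:6]>>C=C[C@H:7]1[N:3](C)[O:5][C:4](CF)=[CH:6]1`

`C=C/[CH:7]=[N+:3](/C)[O-:5].c1coc(C[C:4]#[CH:6])n1>>C=C[C@H:7]1[N:3](C)[O:5][C:4](Cc2ncco2)=[CH:6]1`

As drawn, from left to right, either reaction is a 1,3-dipolar cycloaddition of a nitrone to an alkyne.

The single change between the two structures lies in the alkyne: the fluoro member has a fluorine atom at the position where the oxazol-2-yl member has an oxazole ring, joined through the ring carbon between its oxygen and nitrogen. In both members that group stands on a methylene carbon bonded to C4, the internal alkyne carbon. It thus sits one atom away from C4, on no atom that gains or loses a bond. C6, the other alkyne carbon, is terminal and bears hydrogen. The nitrone is common to both members: C7 bears a hydrogen and a vinyl group and is double-bonded to N3, N3 bears a methyl group and a formal positive charge, and O5, bonded to N3, bears a formal negative charge. Two bonds form, C7-C6 and O5-C4, and no bond breaks as drawn. In the same step C7-N3 drops to a single bond, and C6-C4, drawn triple in the alkyne, is drawn double in the product. Each product holds a five-membered ring running C7, N3, O5, C4, C6, with its nitrogen and oxygen adjacent and uncharged. C4 keeps the methylene carbon with the changed group, C7 keeps the vinyl group and is a stereocentre, and N3 keeps its methyl group.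

Two barriers that lie 1.0 kcal/mol or less apart count as too close to call; the numbers compared are electronic energies at B3LYP-D3(BJ)/def2-SVP; the zero of both barriers is the separated molecules; each structure is the one optimised in the gas phase, and the solvent model is laid on it by a single point.

In the gas phase, the fluoro member has a barrier of 8.0 kcal/mol and the oxazol-2-yl member one of 9.5 kcal/mol; the fluoro member's is the lower by 1.5 kcal/mol.

The fluoro member comes to a barrier of 12.1 kcal/mol in a conductor-like polarizable continuum model of acetonitrile, the oxazol-2-yl member to one of 13.6 kcal/mol: the two lie 1.5 kcal/mol apart, and the fluoro member has the lower barrier.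

Between the gas phase and the conductor-like model of acetonitrile the two barriers move by +4.1 kcal/mol (the fluoro member) and +4.1 kcal/mol (the oxazol-2-yl member): taken as the oxazol-2-yl member's barrier less the fluoro member's, the gap is +1.5 kcal/mol before the change and after, no move to the tenth.

For the 266 pairs counted in this class, which 274 reactions make up, the sizes of the moves have these medians: 4.0 kcal/mol for a barrier, 0.4 kcal/mol for a gap; for eight of ten gaps the move is 0.8 kcal/mol or less; of the 183 pairs whose gap is called in the gas phase, the order is kept in the conductor-like model of acetonitrile by 162, turned round by 1 and too close to call for 20; this pair is one of those counted.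

As for a further pair of this class, carry the gap over from the gas phase to the conductor-like model of acetonitrile unchanged and allow 0.8 kcal/mol, which covers eight cases of ten; a barrier by itself moves by 4.0 kcal/mol in the median, at least twice as far as a gap (0.4 kcal/mol); what is counted is how the change of medium carries through a pair, not the error of the continuum model.

This pair's own move of the gap, 0.0 kcal/mol, lies within the 0.8 kcal/mol of eight in ten; the pair's order holds: the fluoro member has the lower barrier in the gas phase and in the conductor-like model of acetonitrile.

How often such an estimate holds was counted on some computed cases of the class; for further cases it may hold less often.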